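`FC(F)[C:5]1=[CH:1][C:10](=[O:6])[C:3](=[O:8])[O:2]1>>FC(F)[C:5]([CH:1]=[C:10]=[O:6])=[O:2].[C-:3]#[O+:8]`

`COC(OC)[C:5]1=[CH:1][C:10](=[O:6])[C:3](=[O:8])[O:2]1>>COC(OC)[C:5]([CH:1]=[C:10]=[O:6])=[O:2].[C-:3]#[O+:8]`

The two reactions drawn here belong to one class: read from left to right, each is a loss of carbon monoxide from a furan-2,3-dione to an alpha-oxoketene.

One change separates the two structures: the group on C5 is difluoromethyl in the difluoromethyl member and dimethoxymethyl in the dimethoxymethyl member. Every labelled atom is otherwise the same in both, so one account covers the pair. Each reactant is a five-membered ring of four carbons and one oxygen. Going round it: O2 is bonded to C3 and C5, C5 is double-bonded to C1, C1 carries one hydrogen and is joined to C10, and C10 is bonded to C3. C10 bears the carbonyl oxygen O6, C3 the carbonyl oxygen O8.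

Two bonds break and none forms: O2-C3 and C3-C10. That takes C3 out of the ring with O8 still attached, and the bond between them is drawn double in the reactant and triple in the product. In the remaining chain, C1-C5 drops to a single bond, while O2-C5 and C10-C1 each rise to a double bond. The changed group stays on C5, which keeps its three neighbours and sits next to O2, an atom that loses a bond. The products are carbon monoxide and an open-chain ketene, with C5 as its ketone carbon.

At 1.0 kcal/mol or less a gap counts as too close to call; for either member a barrier is the height above the reactant at its lowest located minimum; one set of geometries, from B3LYP-D3(BJ)/def2-SVP, serves both levels; the numbers compared are electronic energies in the gas phase.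

The barriers at B3LYP-D3(BJ)/def2-SVP are 23.9 kcal/mol for the difluoromethyl member and 25.7 kcal/mol for the dimethoxymethyl member: the two lie 1.8 kcal/mol apart, and the difluoromethyl member has the lower barrier.

At B3LYP-D3(BJ)/def2-TZVP the calculation gives 20.4 kcal/mol for the difluoromethyl member and 22.7 kcal/mol for the dimethoxymethyl member: the difluoromethyl member has the lower barrier, by 2.3 kcal/mol.

The change from B3LYP-D3(BJ)/def2-SVP to B3LYP-D3(BJ)/def2-TZVP moves the difluoromethyl member's barrier by -3.5 kcal/mol and the dimethoxymethyl member's by -3.0 kcal/mol; the gap between the two, counted as the dimethoxymethyl member's barrier less the difluoromethyl member's, changes from +1.8 kcal/mol to +2.3 kcal/mol, by 0.5 kcal/mol.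

Among 345 counted pairs that 238 reactions of the class form, the median size of a barrier's move is 3.4 kcal/mol, that of a gap's move 0.2 kcal/mol; 0.7 kcal/mol or less is the move of eight gaps in ten; where the gap is called at B3LYP-D3(BJ)/def2-SVP, in 196 pairs, the order holds at B3LYP-D3(BJ)/def2-TZVP in 179, turns in none and is too close to call in 17; this pair is among those counted.

Where a further pair of the class comes in, take the gap at B3LYP-D3(BJ)/def2-SVP as the estimate of the gap at B3LYP-D3(BJ)/def2-TZVP, usually to within 0.7 kcal/mol; a barrier by itself moves by 3.4 kcal/mol in the median, at least twice as far as a gap (0.2 kcal/mol); none of these numbers says how accurate either level is.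

This pair's own move of the gap, 0.5 kcal/mol, lies within the 0.7 kcal/mol that covers eight cases of ten; and the order stands: the lower barrier is the difluoromethyl member's at B3LYP-D3(BJ)/def2-SVP and at B3LYP-D3(BJ)/def2-TZVP.

How often such an estimate holds was counted on some computed cases of the class; for further cases it may hold less often.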